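`O=[C:6]([N:5]=[N+:2]=[N-:8])[C:4]1(c2cc(F)cc(F)c2)CC1>>[N:8]#[N:2].O=[C:6]=[N:5][C:4]1(c2cc(F)cc(F)c2)CC1`

`O=[C:6]([N:5]=[N+:2]=[N-:8])[C:4]1(C2CCC2)CC1>>[N:8]#[N:2].O=[C:6]=[N:5][C:4]1(C2CCC2)CC1`

The two reactions shown share their class: either one, taken from left to right as drawn, is a Curtius rearrangement.

The 3,5-difluorophenyl member and the cyclobutyl member are built on the same frame: a cyclopropane ring, with one ring carbon, C4, holding the reacting chain. On the left-hand side of each reaction stands a single molecule, an acyl azide, in which C4 carries the carbonyl carbon C6 and C6 carries the azide chain of N5, N2 and N8. On the right-hand side stand two molecules. One is dinitrogen, made up of N2 and N8. The other is an isocyanate, in which C4 carries N5 and N5 is joined to C6.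

Both members make the same bond changes. The right-hand side has one new bond, C4-N5. Two bonds of the left-hand side are gone: C4-C6 and N5-N2. C6-N5 is drawn single on the left and double on the right, and N2-N8 is drawn double on the left and triple on the right.

One group separates the two members. In the 3,5-difluorophenyl member it is a benzene ring bearing two fluorine atoms; in the cyclobutyl member it is a saturated ring of four carbons. On both sides of the reaction, this group sits directly on C4, an atom whose bonds change.

The reaction energies compared are electronic ones, from the single level B3LYP-D3(BJ)/def2-SVP; the four numbers rest on the structures optimised in the gas phase; both reaction energies are defined alike: the difference between the separate, relaxed molecules of the two sides, with the left-hand side subtracted; which member has the lower, that is the more negative, reaction energy is said only for differences above 1.0 kcal/mol.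

In the gas phase the 3,5-difluorophenyl member shows a reaction energy of -40.6 kcal/mol, the cyclobutyl member one of -41.9 kcal/mol: the cyclobutyl member is lower in reaction energy by 1.3 kcal/mol.

In a conductor-like polarizable continuum model of toluene the reaction energy of the 3,5-difluorophenyl member is -40.0 kcal/mol and that of the cyclobutyl member -41.5 kcal/mol, so that the cyclobutyl member lies 1.5 kcal/mol lower.

The cyclobutyl member's reaction energy less the 3,5-difluorophenyl member's equals the energy of an exchange on paper, in which the cyclobutyl member's reaction runs forwards and the 3,5-difluorophenyl member's backwards.

As the medium changes, the 3,5-difluorophenyl member's reaction energy shifts by +0.6 kcal/mol, the cyclobutyl member's by +0.4 kcal/mol; that takes the difference from -1.3 kcal/mol to -1.5 kcal/mol: a change of 0.2 kcal/mol.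

The count for this class covers 297 pairs built from 203 reactions: the median shift of a reaction energy is 0.3 kcal/mol in size, the median change of a difference 0.2 kcal/mol; eight in ten differences change by 0.5 kcal/mol or less; 148 pairs can be ranked in the gas phase, and in the conductor-like model of toluene the ranking is unchanged in 139, reversed in none and lost, as too close, in 9; that count includes this pair.

For one more pair from the class, take the difference as it stands in the gas phase and use that value in the conductor-like model of toluene: eight pairs out of ten stay within 0.5 kcal/mol; the ranking is kept in 139 of 148 ranked pairs; single reaction energies are shifted more, but less than twice as much: 0.3 kcal/mol against 0.2 kcal/mol in the median; the counts compare one setting with the other and give no verdict on the continuum model.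

In this pair the difference changes by 0.2 kcal/mol, within the rule's 0.5 kcal/mol; and the cyclobutyl member keeps the lower reaction energy from the gas phase to the conductor-like model of toluene.

How often such an estimate holds was counted on some computed cases of the class; for further cases it may hold less often.

On the same geometries the more reliable ωB97M-V/def2-TZVP gives gas-phase reaction energies of -49.8 kcal/mol for the 3,5-difluorophenyl member and -50.1 kcal/mol for the cyclobutyl member. By those values the two reaction energies are too close to rank. In toluene, by the same solvent shifts as above, they become -49.2 kcal/mol for the 3,5-difluorophenyl member and -49.7 kcal/mol for the cyclobutyl member, so there the two reaction energies are too close to rank.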